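In the azide `N#CC[N:5]=[N+:4]=[N-:9]` the nitrogen N5 carries a cyanomethyl group, N4 is the central nitrogen with the formal positive charge, and N9 is the free terminus. In the alkene `[CH2:8]=[C:1](C)OCC` the carbon C1 bears an ethoxy group and a methyl group, whereas C8 is a plain methylene end. In the product `CCO[C@:1]1(C)[CH2:8][N:9]=[N:4][N:5]1CC#N` two new bonds, N5-C1 and N9-C8, close a five-membered ring, and C1 becomes a quaternary carbon. From the structures one would expect the oxygen-bearing alkene to push electron density into an azide made poorer by its cyano group. The forecaster reasoned that this pairing should bring the barrier below that of a plain alkene, while the methyl group on C1 was expected to add some cost. For the reaction energy the forecaster argued that trading two pi bonds for two sigma bonds should release energy, but that the quaternary carbon, the lost conjugation of the oxygen lone pair and the weak nitrogen-nitrogen bonds of the ring should temper the release.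

As a convention for the energies, what follows is electronic energy at ωB97M-V/def2-TZVP on geometries from B3LYP-D3(BJ)/def2-SVP in the gas phase wherever nothing else is named, with each barrier counted from the separated molecules. For the saddle point, where the reacting atoms form a ring of five atoms, the calculation finds a barrier in electronic energy above the separated molecules at ωB97M-V/def2-TZVP//B3LYP-D3(BJ)/def2-SVP in the gas phase that comes to 17.3 kcal/mol. The blind forecast of 16.0 kcal/mol for the barrier in electronic energy above the separated molecules at ωB97M-V/def2-TZVP//B3LYP-D3(BJ)/def2-SVP in the gas phase lies 1.3 kcal/mol under the calculated value and counts as a hit. Across the whole step there is a -33.1 kcal/mol reaction energy in electronic energy between the separate, relaxed molecules of the two sides at ωB97M-V/def2-TZVP//B3LYP-D3(BJ)/def2-SVP in the gas phase. On this second quantity, the blind forecast of -25.0 kcal/mol for the reaction energy in electronic energy between the separate, relaxed molecules of the two sides at ωB97M-V/def2-TZVP//B3LYP-D3(BJ)/def2-SVP in the gas phase lies 8.1 kcal/mol over the calculated value.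

The same saddle point can be quoted in other kinds of energy. Zero-point energy is the vibrational energy that a molecule keeps even in its lowest vibrational state. As to its effect, going from electronic energy to electronic energy with zero-point energy at B3LYP-D3(BJ)/def2-SVP in the gas phase moves the barrier, counted from the separated molecules, by 0.9 kcal/mol, which counts as about the same. For the thermal step that comes next, going from electronic energy to enthalpy at B3LYP-D3(BJ)/def2-SVP in the gas phase moves the barrier, counted from the separated molecules, by 0.4 kcal/mol, which counts as about the same. With the free energy, going from electronic energy to free energy (harmonic, 1 atm) at B3LYP-D3(BJ)/def2-SVP in the gas phase raises the barrier, counted from the separated molecules, by 14.0 kcal/mol. Changing the treatment of the low modes and the standard state leads to a barrier in free energy (low modes after Grimme, 1 M) above the separated molecules at ωB97M-V/def2-TZVP//B3LYP-D3(BJ)/def2-SVP in the gas phase that comes to 30.0 kcal/mol.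

The remaining choice is the starting point of the count. The two partners form a complex on their way to the saddle point, and from it the computed climb is a barrier in electronic energy above the complex of the two partners at ωB97M-V/def2-TZVP//B3LYP-D3(BJ)/def2-SVP in the gas phase that comes to 24.0 kcal/mol.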